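Notes for later. The bonds to be made and broken, read off `C[N+:8](C)([C@@H:1](c1ccc(Br)cc1)[CH:5]=[CH2:6])[O-:2]>>C[N:8](C)[O:2][CH2:6]/[CH:5]=[CH:1]/c1ccc(Br)cc1`: C6-O2 forms and C1-N8 breaks. The other two changes stay inside the carbon chain: C5-C1 rises to a double bond and C6-C5 drops to a single bond.

Start with the left side. N8 carries two methyl groups, O2 and C1. That is four bonds, with a formal plus on N8. O2 is bonded to N8 alone and carries the formal minus. C1 is the stereocentre: it holds N8, one hydrogen, C5 and a benzene ring with bromine para to C1. C5 is double-bonded to C6, a methylene end with two hydrogens.

Walk the chain O2, N8, C1, C5, C6. Its two ends are O2 and C6, and those are the atoms of the new bond. C1-N8 is the link between the nitrogen end and the carbon end of that chain.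

Now the right side. N8 keeps its two methyl groups and its bond to oxygen, and it carries no formal charge. O2 has N8 and C6 as neighbours and no formal charge either. C6 keeps its two hydrogens and is a methylene carbon bonded to O2. The new carbon-carbon double bond is drawn trans, with C6 and the aryl ring on opposite sides. C1 holds one hydrogen, the aryl ring and C5, and it is not a stereocentre on this side.

No hydrogen moves: C1 and C5 have one each in both structures, and C6 has two in both. Nitrogen and oxygen stay bonded on both sides, and the unit they form changes its carbon: it is attached through N8 at C1 on the left and through O2 at C6 on the right. One molecule goes in, one comes out, with the same atoms. How high is the saddle point between them?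

No structure was relaxed in a solvent: each number there rests on single points at the gas-phase geometries and is set against the gas phase; energies are electronic, at B3LYP-D3(BJ)/def2-SVP, the barrier counted from the minimum at the reactant end of the path; 0.5 kcal/mol or less counts as about the same. The calculation gives this step a barrier of 2.2 kcal/mol in the gas phase. In acetonitrile the conductor-like model raises the barrier by 2.1 kcal/mol and SMD raises it by 1.4 kcal/mol. In toluene the conductor-like model raises the barrier by 1.1 kcal/mol and SMD raises it by 0.4 kcal/mol: the second counts as about the same as in the gas phase. Acetonitrile leaves the barrier 1.0 kcal/mol above where toluene leaves it, both in the conductor-like model. By charge is meant the IAO charge. The labelled atoms are the carbons C1, C5 and C6, the oxygen O2 and the nitrogen N8: at them C6-O2 forms, C1-N8 breaks, C5-C1 rises to a double bond and C6-C5 drops to a single bond. Signs aside, the labelled atoms bear 0.14 e less charge at the transition state than at the reactant end of the path. Take 100 steps computed alike whose labelled atoms bear over 0.10 e less charge, signs aside, at the transition state: acetonitrile in the conductor-like model lowers the barrier in 31 of them, leaves it about the same in 35 and raises it in 34; this step is among the 34 with the higher barrier; in SMD acetonitrile raises this step's barrier. This step's gas-phase barrier is better taken from ωB97M-V/def2-TZVP, which on the same geometries gives 11.0 kcal/mol.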